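Let us put the two substrates side by side, `C[N:5]([CH:7]=O)[C:8](=[O:9])O` and `C[N:5]([C:8](=[O:9])O)[C:7](=O)O`. In both, the nitrogen N5 carries a methyl group, the carboxyl carbon C8 with its carbonyl oxygen O9, and a second acyl carbon, C7. Written with labels for one of them, the step is `C[N:5]([CH:7]=O)[C:8](O)=[O:9]>>C/[N:5]=[C:8](\O)[O:9][CH:7]=O`. As drawn, N5-C7 breaks and C7-O9 forms, and the reacting atoms N5, C7, O9 and C8 make a ring of four atoms at the transition state. The one thing we change is the group on C7, a hydrogen in one member and a hydroxy group in the other. It sits directly on the migrating carbon, the atom that gives up one bond and takes on another.

What would we say from the structures alone? The forecaster reasoned that the approach of O9 to C7 decides the matter. A formyl carbon should welcome the incoming oxygen, the forecaster argued, on the mistaken premise that nothing on it would feed electrons into the carbonyl, when the lone pair of N5 does so in both substrates. The forecaster thought that a hydroxy group on C7 would donate its lone pair and make that carbon less electrophilic. It expected the hydrogen member to have the lower barrier, by a clear margin.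

Before any energy goes on the board, the convention: energies are given in electronic energy at ωB97M-V/def2-TZVP//B3LYP-D3(BJ)/def2-SVP in the gas phase, unless something else is named, and a barrier is counted from the minimum at the reactant end of the path. The blind forecast that the hydrogen member would have the lower barrier holds: the barrier in electronic energy above the minimum at the reactant end of the path at ωB97M-V/def2-TZVP//B3LYP-D3(BJ)/def2-SVP in the gas phase for the hydrogen member, 39.7 kcal/mol, is lower than that for the hydroxy member, 47.9 kcal/mol. On the size of the gap, the blind forecast of 3.0 kcal/mol for the gap by which the hydrogen member would lie below the other, both barriers taken in electronic energy above the minimum at the reactant end of the path at ωB97M-V/def2-TZVP//B3LYP-D3(BJ)/def2-SVP in the gas phase, came out 5.2 kcal/mol too small. From one member to the other, the barrier in electronic energy above the minimum at the reactant end of the path at ωB97M-V/def2-TZVP//B3LYP-D3(BJ)/def2-SVP in the gas phase of the hydroxy member lies 8.2 kcal/mol above that of the hydrogen member.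

Now we look at each transition state, and for that we need one definition: by bond order is meant the Wiberg bond order in the IAO basis, by charge the IAO charge, at B3LYP-D3(BJ)/def2-SVP. The changed group stands on C7, and we begin with the new bond to it. For C7-O9, the share of its change in bond order that C7-O9 has made at the transition state of the hydrogen member, 52%, is smaller than that at the transition state of the hydroxy member, 59%. Then the bond that C7 gives up, where the share of its change in bond order that N5-C7 has made at the transition state of the hydrogen member, 62%, and that at the transition state of the hydroxy member, 59%, are about the same. Within the hydroxy member, N5-C7 and C7-O9 are about equally far along at the transition state of the hydroxy member. As for the place of the saddle point along the path, the transition state is central in both members.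

Next the charge on the migrating carbon itself: the charge on C7 at the transition state of the hydroxy member, 0.65 e, is more positive than that at the transition state of the hydrogen member, 0.39 e. Its two neighbours in the ring can be read member by member. We find a charge of -0.31 e on N5 at the transition state of the hydrogen member and a charge of -0.45 e on O9. The other one shows a charge of -0.29 e on N5 at the transition state of the hydroxy member and a charge of -0.43 e on O9.

Where does the step end? At the product side, the reaction energy in electronic energy between the minima at the two ends of the path at ωB97M-V/def2-TZVP//B3LYP-D3(BJ)/def2-SVP in the gas phase for the hydrogen member, 19.7 kcal/mol, is lower than that for the hydroxy member, 27.1 kcal/mol.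

Finally we note the barriers at the level of the geometries. The optimised structures yield a barrier for the hydrogen member of 41.2 kcal/mol in electronic energy above the minimum at the reactant end of the path at B3LYP-D3(BJ)/def2-SVP in the gas phase. Beside it stands a barrier for the hydroxy member of 49.5 kcal/mol in electronic energy above the minimum at the reactant end of the path at B3LYP-D3(BJ)/def2-SVP in the gas phase.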